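`C[c:1]1[n:5][n:6][n:7](-c2ccc(-c3cccc(F)c3)cc2)[n:3]1`

How far along its path does the saddle point of this step lie, and does the step go with the others of its class?

Let us start with what the drawing tells us about the groups on and next to the reacting atoms. The ring of the reactant has five members: one carbon and four nitrogens. The carbon, C1, carries a methyl group. The nitrogen N7 carries an aryl group: a phenyl ring, which bears at its para position a further phenyl ring with a fluorine atom at a meta position. N3 stands between C1 and N7 and carries no substituent. N5 and N6 carry none either. Here is the whole reaction with its labels: `C[c:1]1[n:5][n:6][n:7](-c2ccc(-c3cccc(F)c3)cc2)[n:3]1>>C[C:1]#[N+:3][N-:7]c1ccc(-c2cccc(F)c2)cc1.[N:5]#[N:6]`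

The step drawn here, read from left to right, is a loss of dinitrogen from a 2,5-disubstituted tetrazole to a nitrile imine.

Now walk round the ring of the reactant atom by atom. C1 is bonded to N5 and to N3, N5 is bonded to N6, N6 is bonded to N7, and N7 is bonded to N3, which closes the ring. Two of these five ring bonds break: C1-N5 breaks, and N7-N6 breaks. Cutting those two bonds divides the ring into two parts, so one molecule becomes two.

One part is the pair N5 and N6. It bears no substituent, and it leaves as dinitrogen, drawn with a triple bond between its two atoms. The other part is the open chain of C1, N3 and N7, with the methyl group on C1 at one end and the aryl group on N7 at the other. In this product, C1 and N3 are drawn joined by a triple bond, and N3 and N7 remain bonded. N3 carries a formal positive charge and N7 a formal negative charge, so the product is neutral overall. The methyl group and the aryl group stay on their atoms from start to finish. Every connection in the two products already exists in the reactant, so the drawing shows no bond between atoms that were apart. Along this path, then, C1-N5 and N7-N6 are the two breaking bonds to watch.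

Energies are electronic, at B3LYP-D3(BJ)/def2-SVP in the gas phase, counted from the minimum at the reactant end of the path; how far a bond has come means the share made of its change in Wiberg bond order between the path's two ends. 38.7 kcal/mol is the barrier, +18.0 kcal/mol the reaction energy. The saddle point in numbers: C1-N5 1.78 Å (bond order 0.54) and N7-N6 2.19 Å (bond order 0.31). The 74 steps of its class, computed alike, have a median of 68% for how far the two breaking bonds have come at the saddle point, and eight of ten lie between 67% and 71%; here it is 68% on the mean: this step lies at that median. Of these steps the half with a reaction energy of +20.4 kcal/mol or under has its saddle points at a median of 68%, the other half at 69%: within a point of each other: in this class the two halves do not part; this step is of the less uphill half. Three classes computed alike, in the order of their median reaction energies, each with that median and with the median of how far the bonds have come at its saddle points: a 1,3-dipolar cycloaddition of a nitrile sulfide to an alkyne, 205 steps: -75.4 kcal/mol, 18%; a 6 pi electrocyclic ring closure, 174 steps: -22.7 kcal/mol, 40%; this step's class, 74 steps: +20.4 kcal/mol, 68%. Within 3 points of the median of this step's class: there lie eight of ten or more of its steps, and so much a next step of the class has to allow for.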